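Let us start with what is on the board. One partner is `C=[CH:6][O:5]C(C)O`: the oxygen O5 sits between the vinyl carbon C6, which carries the terminal methylene end of the double bond, and a carbon that bears a methyl group and a hydroxyl group. The other partner is formaldehyde, `[O:9]=[CH2:2]`, with two hydrogens on C2 and nothing else beside the carbonyl oxygen O9. The product is `C=[CH:6][O:9][CH2:2][O:5]C(C)O`. Reading across the arrow, C2-O5 forms and C6-O9 forms, while C6-O5 breaks. The carbonyl unit ends up between O5 and C6, and the reacting atoms C2, O5, C6 and O9 make a ring of four atoms at the transition state.

What would one say from the drawing alone? The forecaster reasoned that O5 with its lone pairs would act as the nucleophile and that the unhindered carbonyl carbon C2 would be the electrophile. It therefore expected C2-O5 to change before C6-O9. The forecaster pictured O9 turning alkoxide-like and only then swinging in to C6, so it expected a path in two phases. Trading a pi bond and a sigma bond for two sigma bonds should leave the energy balance about even, and the forecaster concluded that the transition state would be central. A four-centre exchange between neutral closed-shell partners with charge separation should be costly, and the forecaster guessed the barrier on those grounds.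

Now we walk the path, and we need conventions. For the energies, the level is B3LYP-D3(BJ)/def2-SVP in the gas phase and the energies are given in electronic energy, unless something else is named; a barrier is counted from the complex of the two partners. For the bonds, charges are IAO charges and bond orders are Wiberg bond orders in the IAO basis.

We look at the four-atom ring near the reactant end, asking where O5 stands relative to C2 and where O9 stands relative to C6. In the calculation, 4% into the stretch of the path in which the bonds change, the electronic energy at B3LYP-D3(BJ)/def2-SVP in the gas phase stands at 15.6 kcal/mol above the complex of the two partners; C2-O5 is 2.13 Å long (bond order 0.11), C6-O9 is 2.42 Å long (0.02), C6-O5 is 1.37 Å long (1.03).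

From here we keep our eyes on the same three contacts and go to the top. How high is it? The computed path has a barrier in electronic energy above the complex of the two partners at B3LYP-D3(BJ)/def2-SVP in the gas phase that comes to 62.4 kcal/mol. Single points on the same geometries yield a barrier in electronic energy above the complex of the two partners at ωB97M-V/def2-TZVP//B3LYP-D3(BJ)/def2-SVP in the gas phase that comes to 59.9 kcal/mol. On the height, the blind forecast of 45.0 kcal/mol for the barrier in electronic energy above the complex of the two partners at B3LYP-D3(BJ)/def2-SVP in the gas phase came out 17.4 kcal/mol too low.

Where along the stretch does that top sit? The transition state comes at 57% of the stretch of the path in which the bonds change. The blind forecast that the transition state would be central holds: judged by how far the bond changes have come, the transition state is central.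

Next we ask about the two bonds at C6, the one to the leaving oxygen and the one to the incoming oxygen. The calculation finds that along the path C6-O5 and C6-O9 change together. Turning to the two new bonds and their sequence, the blind forecast that C2-O5 would change before C6-O9 along the path has the numbers leaning in its favour: near the reactant end they put C2-O5 ahead, though not by enough on every measure for a firm call. As to the form of the path as a whole, the forecast that the path would run in two stages does not hold: the path runs in one stage.

What remains is the product end, where we look at the same ring once more and ask what is left of the old vinyl carbon-oxygen contact. There, 98% into the stretch of the path in which the bonds change, the electronic energy at B3LYP-D3(BJ)/def2-SVP in the gas phase stands at 16.6 kcal/mol above the complex of the two partners; C2-O5 is 1.39 Å long (bond order 0.97), C6-O9 is 1.44 Å long (0.96), C6-O5 is 2.09 Å long (0.07).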